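Which bonds have to be made and broken, and between which atoms, when we read `CC[C:1](=[O:9])[N:2](C)[Si:6](C)(C)C>>CC/[C:1]([O:9][Si:6](C)(C)C)=[N:2]\C` from left to right?

As drawn, from left to right, this step is a 1,3-shift of a silyl group from nitrogen to oxygen.

Let us take it patiently from the drawing. Si6-O9 is the new bond on the product side, and Si6-N2 is the bond that is gone. On the left stands an amide, neutral as drawn. Its C1 carries an ethyl group, a double bond to O9 and a single bond to N2. N2 has three partners there: C1, a methyl group and Si6, and Si6 bears three methyl groups of its own. On the right stands a silyl imidate, neutral as well. N2-C1 rises to a double bond, and C1-O9 drops to a single bond. O9 now sits between C1 and Si6, joined to each by a single bond. N2 has two partners on this side, C1 and its methyl group. The product is drawn as one isomer about N2-C1: the methyl group on N2 stands on the side of the ethyl group on C1, across from O9.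

Electronic energies in the gas phase are used throughout; each reaction energy is taken between the reactant and the product, each at its lowest located minimum; one set of geometries, optimised at B3LYP-D3(BJ)/def2-SVP, serves both levels.

From B3LYP/def2-SVP to B3LYP-D3(BJ)/def2-SVP this step's reaction energy goes from 3.1 kcal/mol to 4.9 kcal/mol: a shift of +1.8 kcal/mol.

For this class (198 counted steps), the shift has a median of +1.9 kcal/mol, eight of ten from +1.0 kcal/mol to +3.6 kcal/mol; this step, one of those counted, lies inside that span.

As to a further step of the class, its reaction energy at B3LYP/def2-SVP plus 1.9 kcal/mol stands for the one at B3LYP-D3(BJ)/def2-SVP, with a margin of 1.7 kcal/mol, as far as that span reaches from the median; the margin tells how well the one level can stand in for the other in this class, not how accurate either is.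

This step by the rule: 3.1 kcal/mol plus 1.9 kcal/mol comes to 5.0 kcal/mol; at B3LYP-D3(BJ)/def2-SVP the calculation gives 4.9 kcal/mol; 0.1 kcal/mol apart, inside the margin.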